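The reaction as drawn is `C[CH2:7][CH2:6][N:2](O)[CH:3]=O>>O[N:2]=[CH2:6].C[CH2:7][CH:3]=O`. The reactant is a formamide whose nitrogen N2 bears a hydroxyl group, the formyl carbon C3 and a propyl chain attached through C6. A carbon-carbon bond forms, a carbon-carbon bond breaks, a carbon-nitrogen bond breaks and a carbon-nitrogen single bond becomes a double bond: this pattern the step shares with the other members of its class, steps that start from one molecule, all from two public data sets, all recomputed alike. In the steps of one class the same bonds change and the same ones share an atom; the members have at most 10 non-hydrogen atoms. C3 carries one hydrogen and a doubly bonded oxygen. C6 and C7 are two methylene carbons of the propyl chain: C6 is bonded to the nitrogen, and C7 bears the terminal methyl group. Two bonds break in this step: C6-C7 inside the chain, and N2-C3 between the nitrogen and the formyl carbon. One bond forms, C7-C3, between the middle carbon of the chain and the formyl carbon. C6-N2 rises to a double bond. At the saddle point the reacting atoms C7, C6, N2 and C3 form a ring of four atoms. The products are the oxime of formaldehyde, with C6 as its methylene end, and propanal, whose aldehyde carbon C3 now bears C7 in place of N2. Barriers from the minimum at the reactant end of the path, in electronic energy, in the gas phase, on geometries optimised at B3LYP-D3(BJ)/def2-SVP. From M06-2X/def2-TZVP to ωB97M-V/def2-TZVP this step's barrier goes from 97.4 kcal/mol to 97.5 kcal/mol: by +0.1 kcal/mol. That move has a median of -0.3 kcal/mol in its class (162 steps computed alike) and runs from -1.4 kcal/mol to +1.0 kcal/mol in eight of ten: this step lies inside that span. In the median the class hardly moves, by -0.3 kcal/mol: what matters is the allowance; for a next step of this class computed alike, add the class's median to its barrier at M06-2X/def2-TZVP and allow 1.3 kcal/mol either way for the barrier at ωB97M-V/def2-TZVP: the sum lay that near in eight of ten or more of the steps counted. Two distances for this step: 0.1 kcal/mol between its barriers at M06-2X/def2-TZVP and at ωB97M-V/def2-TZVP as they stand, 0.4 kcal/mol once the median is added (97.1 kcal/mol): the latter is within the allowance; for this one step adding the median widens the miss. This step is one of the 162 steps counted.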